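`[Au+:2]<-1(<-[C:1](C)#[C:4]1c1cn(c(nc1[NH2:3])=O)C[C@@H]1CS[C@H](CO)O1)<-[C:5]1N(C=CN1c1c(cccc1C(C)C)C(C)C)c1c(cccc1C(C)C)C(C)C`

Next to the gold atom Au2 sit the carbene carbon C5 and the alkyne carbons C1 and C4, the latter pair held side-on. C1 carries a methyl group, C4 is bonded to the pyrimidinone ring, and the amino nitrogen N3 sits on the neighbouring ring carbon. A methylene on the ring nitrogen leads to an oxathiolane with a hydroxymethyl group. Here is the step, from the gold alkyne complex to the vinyl gold product: `[Au+:2]<-1(<-[C:1](C)#[C:4]1c1cn(c(nc1[NH2:3])=O)C[C@@H]1CS[C@H](CO)O1)<-[C:5]1N(C=CN1c1c(cccc1C(C)C)C(C)C)c1c(cccc1C(C)C)C(C)C>>[Au:2](<-[C:5]1N(c2c(C(C)C)cccc2C(C)C)C=CN1c1c(C(C)C)cccc1C(C)C)[C:4]1=[C:1](C)[NH2+:3]c2nc(n(cc12)C[C@@H]1CS[C@@H](O1)CO)=O`. In the end form, C4 is a vinyl carbon on Au2, and N3 is an ammonium nitrogen inside a new ring fused to the pyrimidinone. The ligands of Au2 at the start include a bis(diisopropylphenyl) imidazolylidene carbene. What happens here is the attack of an ortho heteroatom on an aryl alkyne bound to gold. By the drawing, C1-N3 forms, and Au2-C1 breaks. Behind both geometries and energies stands OrbMol v2 (a neural network potential). The whole is a singly charged cation, computed without a counterion.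

The forecaster had the structures, the type of step, the method and a remark on the start, but no number. The forecaster took the carbene as a strong donor whose aryl walls sat far from the changing bonds, steadying the cationic metal and tempering its pull on the alkyne at little steric cost. It reasoned that the metal had to slip onto C4 while N3 reached across the rigid ring to C1, an endo closure with a poor angle of approach and a hard bend in the alkyne. It judged N3 a weak nucleophile, its lone pair spread into the electron-poor ring with its carbonyl, and reasoned that attack gave up that conjugation for a pyramidal ammonium with nothing at hand to take a proton. The methyl group on C1 hindered mildly yet helped that carbon carry positive charge, and the forecaster settled on a moderate barrier. The forecaster counted the new carbon-nitrogen bond and a strong gold-vinyl bond in favour, judged that ring strain, lost amine conjugation and the localised ammonium charge offset most of that gain, and expected the step to run a little downhill. It expected the weak nucleophile to give a moderately late saddle point, with the metal well slipped onto C4.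

Here is how the step came out. OrbMol v2 aims to copy ωB97M-V/def2-TZVPD; a small network trained at this level on similar steps corrected its electronic energies. The electronic energies hold no zero-point energy. Barriers count from the starting minimum, as gas-phase electronic energy. The step crosses an activation barrier of 19.7 kcal/mol. The barrier comes from a single starting conformer. The end lies 1.6 kcal/mol above the start, and the product form faces a return barrier of 18.1 kcal/mol. The guess of 18.0 kcal/mol for the barrier turned out 1.7 kcal/mol too low. On the end minus the start the forecaster gave -3.0 kcal/mol, which is 4.6 kcal/mol too low.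

Turning to the atoms, C1-N3 is 2.20 Å at the saddle point and 1.52 Å in the product form; the forecast of 2.00 Å for C1-N3 at the saddle point lay 0.20 Å too short. Au2-C1 comes to 2.74 Å at the saddle, against 2.24 Å in the reactant form and 3.03 Å in the product form; the guess for Au2-C1 at the saddle, 2.80 Å, ended up 0.06 Å too long. Au2-C4 comes to 2.08 Å at the transition state, against 2.24 Å in the reactant form and 2.04 Å in the product form. At the saddle point C4-C1 stands at 1.27 Å; it is 1.23 Å in the reactant form and 1.34 Å in the product form. The angle Au2-C4-C1 moves from 74° through 107° at the saddle point to 126°, and the angle C5-Au2-C4 is 178° both at the saddle point and in the product form.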